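What happens at the reacting atoms of this chlorine-bearing carbene, and how high is the barrier to it?

Let us begin with the drawing, `CC(C)O[CH2:4][C:1][Cl:7]>>CC(C)O/[CH:4]=[CH:1]\[Cl:7]`. As drawn, from left to right, this step is a 1,2-shift of hydrogen in a singlet carbene.

Now go through what sits where. C1 is the carbene carbon: as drawn it has two bonded neighbours, Cl7 and C4, and it carries no hydrogen. C4 is the carbon next to it. C4 holds four neighbours: C1, the oxygen of an isopropoxy group, and two hydrogens, one of them named H4. That oxygen links C4 to the isopropyl group, whose central carbon bears two methyl groups and one hydrogen. The chlorine therefore stands on the carbene carbon itself, and the oxygen stands on the neighbouring carbon, the one that gives up a hydrogen.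

The reactant is one molecule and the product is one molecule, with the same atoms on both sides: nothing joins and nothing leaves. In the drawings, the isopropyl group and its link to the oxygen stay untouched, the oxygen stays on C4, and Cl7 stays on C1. The change lies at C1, C4 and H4. The C4-H4 bond breaks, and H4 ends up on C1, the carbon that held no hydrogen. What is new in the product, `CC(C)O/[CH:4]=[CH:1]\[Cl:7]`, is the C1-H4 bond and a double bond between C4 and C1: C1 now bears Cl7 and the former H4, C4 bears the oxygen and its remaining hydrogen, and the drawing places the oxygen and Cl7 on the same side of that double bond.

In this class one molecule passes through the saddle point; level, geometries and harmonic frequencies: B3LYP-D3(BJ)/def2-SVP, gas phase; both barriers count from the reactant at its lowest located minimum. Zero-point energy is what a molecule's vibrations keep at absolute zero; a barrier takes in its change from starting point to saddle point. The barrier goes from 4.5 kcal/mol in electronic energy to 2.8 kcal/mol with zero-point energy: by -1.7 kcal/mol. 117 reactions of the class are counted: their median correction is -2.0 kcal/mol, and four of five run from -2.6 kcal/mol to -1.6 kcal/mol. Among these reactions a correction of -2.0 kcal/mol brought the electronic barrier to the one with zero-point energy, within a margin of 0.6 kcal/mol, in at least four cases in five. 4.5 kcal/mol less 2.0 kcal/mol leaves 2.5 kcal/mol; computed: 2.8 kcal/mol; the gap, 0.3 kcal/mol, lies inside the margin.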